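`N#CC[N:3]=[N+:7]=[N-:5].C/[CH:4]=[CH:1]/C=O`

Start with the ring, and trace it with your finger. Five atoms take part: C1, C4, N3, N7 and N5. Three of them are the nitrogen chain of `N#CC[N:3]=[N+:7]=[N-:5]`, where N3 carries the cyanomethyl group, N7 sits in the middle with the formal positive charge, and N5 is the terminal nitrogen with the formal negative charge. The other two are the alkene carbons of `C/[CH:4]=[CH:1]/C=O`: C4 bears the methyl group, C1 bears the aldehyde group.

What has to happen to reach `C[C@H:4]1[N:3](CC#N)[N:7]=[N:5][C@@H:1]1C=O`? Read it off the drawings. N3-C4 forms and N5-C1 forms, and these two new bonds close the ring. Inside the alkene, C4-C1 drops to a single bond. In the product N7 and N5 are drawn with a double bond between them, and N3 is tied to N7 by a single bond. The methyl group and the aldehyde group, trans on the alkene, end up on neighbouring ring carbons. At the transition state the aldehyde carbonyl group is s-cis to the reacting C4-C1 double bond.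

Now the open questions. Where on the way does the energy reach its top? How high is that top? Does the path run through in one go or pause somewhere? And where does each of the two new bonds stand as you walk along?

You need two conventions for the walk. For the bonds, by bond order is meant the Wiberg bond order in the IAO basis. For the energies, what follows is electronic energy at B3LYP-D3(BJ)/def2-SVP in the gas phase wherever nothing else is named, with each barrier counted from the complex of the two partners.

Begin at the reactant end and look at the two gaps that have to close, nitrogen to carbon on each side of the ring. There, at 3% of the stretch of the path in which the bonds change the electronic energy at B3LYP-D3(BJ)/def2-SVP in the gas phase is 10.0 kcal/mol above the complex of the two partners, with N3-C4 at 2.42 Å (bond order 0.08), N5-C1 at 2.71 Å (0.04).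

Where is the top? Keep your eye on the same two distances, and note that the transition state comes at 43% of the stretch of the path in which the bonds change. Take in the whole situation at that place: at 43% of the stretch of the path in which the bonds change the electronic energy at B3LYP-D3(BJ)/def2-SVP in the gas phase is 19.1 kcal/mol above the complex of the two partners, with N3-C4 at 2.01 Å (bond order 0.41), N5-C1 at 2.28 Å (0.30). How do you classify such a saddle point? Judged by how far the bond changes have come, the transition state is early.

How high, then? Counting up to that point, you have a barrier in electronic energy above the complex of the two partners at B3LYP-D3(BJ)/def2-SVP in the gas phase that comes to 19.1 kcal/mol. Take the same geometries to the second method and you get a barrier in electronic energy above the complex of the two partners at ωB97M-V/def2-TZVP//B3LYP-D3(BJ)/def2-SVP in the gas phase that comes to 22.0 kcal/mol.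

What about the two new bonds, each on its own clock? In the calculation N3-C4 reaches half of its change at 48% of the stretch of the path in which the bonds change, and N5-C1 reaches half of its change at 59% of that stretch.

Is there a resting place anywhere on the way, an intermediate with one bond made and the other still open? As computed, the path has a single stage.

Now go on to the product end. Look once again at the two nitrogen-carbon contacts, which by now belong to a five-membered ring with the methyl group, the aldehyde group and the cyanomethyl group on it, and look at where the energy stands relative to your starting complex: at 96% of the stretch of the path in which the bonds change the electronic energy at B3LYP-D3(BJ)/def2-SVP in the gas phase is 7.8 kcal/mol below the complex of the two partners, with N3-C4 at 1.52 Å (bond order 0.91), N5-C1 at 1.65 Å (0.87).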